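What I look at is the drawing: `C1CC1[N+:3](=[CH2:4])[O-:6].C[C:7](C)=[CH:8]C(F)(F)F>>C[C:7]1(C)[O:6][N:3](C2CC2)[CH2:4][C@@H:8]1C(F)(F)F`. On the left, N3 carries a cyclopropyl ring, the methylene end C4 and the oxygen O6. In the alkene, C7 carries two methyl groups, and C8 carries one hydrogen and the trifluoromethyl group. As drawn, from left to right, this step is a 1,3-dipolar cycloaddition of a nitrone to an alkene. Two bonds form. C4-C8 closes between the methylene end and the carbon bearing the trifluoromethyl group, and O6-C7 closes between the oxygen and the carbon bearing the two methyl groups. C4-N3 drops to a single bond, and so does C8-C7. The drawn product has a ring of five atoms, with the cyclopropyl ring on N3 outside it.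

The saddle point of the calculation is exo, and there the reacting atoms form a ring of five atoms. It and the minima on both sides were optimised at B3LYP-D3(BJ)/def2-SVP; each other level here is a single point on those geometries. A paper always hands a synthetic chemist a barrier at some level. How high is the barrier at the level of the optimisation? How far does that number differ at the other levels, and what becomes of the reaction energy?

Here the level is B3LYP-D3(BJ)/def2-SVP in the gas phase, energies are told in electronic energy and a barrier is measured from the separated molecules, save where something else is named. The calculation finds a barrier that comes to 7.3 kcal/mol above the separated molecules, in electronic energy at B3LYP-D3(BJ)/def2-SVP in the gas phase. For the step as a whole, it gives a reaction energy that comes to -33.1 kcal/mol between the separate, relaxed molecules of the two sides, in electronic energy at B3LYP-D3(BJ)/def2-SVP in the gas phase.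

For the first of the single points, the saddle point stands at a barrier that comes to 17.1 kcal/mol above the separated molecules, in electronic energy at B3LYP/6-31G(d)//B3LYP-D3(BJ)/def2-SVP in the gas phase. Set against B3LYP-D3(BJ)/def2-SVP, B3LYP/6-31G(d)//B3LYP-D3(BJ)/def2-SVP raises the barrier, counted from the separated molecules, by 9.8 kcal/mol; both barriers are in electronic energy in the gas phase. The two ends of the step are then separated by a reaction energy that comes to -26.4 kcal/mol between the separate, relaxed molecules of the two sides, in electronic energy at B3LYP/6-31G(d)//B3LYP-D3(BJ)/def2-SVP in the gas phase.

Next, the saddle point has a barrier that comes to 6.6 kcal/mol above the separated molecules, in electronic energy at PBE0-D3(BJ)/def2-SVP//B3LYP-D3(BJ)/def2-SVP in the gas phase. Set against B3LYP-D3(BJ)/def2-SVP, PBE0-D3(BJ)/def2-SVP//B3LYP-D3(BJ)/def2-SVP moves the barrier, counted from the separated molecules, by 0.7 kcal/mol: the two values count as about the same; both barriers are in electronic energy in the gas phase. The product side comes with a reaction energy that comes to -40.0 kcal/mol between the separate, relaxed molecules of the two sides, in electronic energy at PBE0-D3(BJ)/def2-SVP//B3LYP-D3(BJ)/def2-SVP in the gas phase.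

Keeping that name and changing the basis set, the saddle point now has a barrier that comes to 11.8 kcal/mol above the separated molecules, in electronic energy at PBE0-D3(BJ)/def2-TZVP//B3LYP-D3(BJ)/def2-SVP in the gas phase. Set against B3LYP-D3(BJ)/def2-SVP, PBE0-D3(BJ)/def2-TZVP//B3LYP-D3(BJ)/def2-SVP raises the barrier, counted from the separated molecules, by 4.5 kcal/mol; both barriers are in electronic energy in the gas phase. The step as a whole carries a reaction energy that comes to -33.7 kcal/mol between the separate, relaxed molecules of the two sides, in electronic energy at PBE0-D3(BJ)/def2-TZVP//B3LYP-D3(BJ)/def2-SVP in the gas phase.

With the last single point, the product side comes with a reaction energy that comes to -35.2 kcal/mol between the separate, relaxed molecules of the two sides, in electronic energy at ωB97X-D/6-311+G(d,p)//B3LYP-D3(BJ)/def2-SVP in the gas phase. For the saddle point, the calculation has a barrier that comes to 12.5 kcal/mol above the separated molecules, in electronic energy at ωB97X-D/6-311+G(d,p)//B3LYP-D3(BJ)/def2-SVP in the gas phase. Set against B3LYP-D3(BJ)/def2-SVP, ωB97X-D/6-311+G(d,p)//B3LYP-D3(BJ)/def2-SVP raises the barrier, counted from the separated molecules, by 5.2 kcal/mol; both barriers are in electronic energy in the gas phase.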